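The step in question is drawn as `O=[N+]([O-])[c:9]1nc[cH:4][n:3][n:2]1.C[Si](C)(C)C[C:8]#[CH:1]>>C[Si](C)(C)C[c:8]1[c:9]([N+](=O)[O-])nc[cH:4][cH:1]1.[N:3]#[N:2]`. The six-membered ring of the first partner holds three nitrogen atoms, and two of them, N2 and N3, are bonded to each other. The other neighbour of N2 is C9, which bears the nitro group. The other neighbour of N3 is C4, which bears a hydrogen. The second partner is a terminal alkyne: C1 bears a hydrogen, and C8 bears a methylene group bonded to a trimethylsilyl group. As drawn, C9-C8 forms and C4-C1 forms, while C9-N2 breaks and N3-C4 breaks. N2 and N3 leave the ring as dinitrogen, and the new six-membered ring carries the nitro group and the trimethylsilylmethyl group on adjacent carbons, C9 and C8. The step drawn here, read from left to right, is a Diels-Alder reaction of a triazine or pyridazine with an alkyne in which dinitrogen leaves in the same kinetic step. From the saddle point the path followed at this level leads down to the aromatic ring and dinitrogen and passes the bicyclic adduct's geometry without stopping at a minimum.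

For what follows, the level is B3LYP-D3(BJ)/def2-SVP in the gas phase, the energies are given in electronic energy and a barrier is counted from the separated molecules, unless something else is named. This is also the geometry's own level: the saddle point and the minima on both sides were optimised there, and every other level in this discussion is a single point on those geometries. The comparison concerns this one saddle point and ranks none of the levels. Two questions are open. How far does the barrier of this step differ from level to level? And what number stands at each level?

Three further levels are taken in turn: B3LYP/6-31G(d), PBE0-D3(BJ)/def2-SVP and ωB97X-D/6-311+G(d,p). The shifts come first. For the first of these single points, going from B3LYP-D3(BJ)/def2-SVP to B3LYP/6-31G(d)//B3LYP-D3(BJ)/def2-SVP, in electronic energy in the gas phase, raises the barrier, counted from the separated molecules, by 10.7 kcal/mol. Next in turn, going from B3LYP-D3(BJ)/def2-SVP to PBE0-D3(BJ)/def2-SVP//B3LYP-D3(BJ)/def2-SVP, in electronic energy in the gas phase, lowers the barrier, counted from the separated molecules, by 2.3 kcal/mol. For the third, going from B3LYP-D3(BJ)/def2-SVP to ωB97X-D/6-311+G(d,p)//B3LYP-D3(BJ)/def2-SVP, in electronic energy in the gas phase, raises the barrier, counted from the separated molecules, by 8.1 kcal/mol.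

The barriers themselves stand in the same order. The reference point for all three shifts is a barrier of 11.2 kcal/mol at B3LYP-D3(BJ)/def2-SVP in the gas phase, in electronic energy, above the separated molecules. The first single point gives a barrier of 21.9 kcal/mol at B3LYP/6-31G(d)//B3LYP-D3(BJ)/def2-SVP in the gas phase, in electronic energy, above the separated molecules. The second gives a barrier of 8.9 kcal/mol at PBE0-D3(BJ)/def2-SVP//B3LYP-D3(BJ)/def2-SVP in the gas phase, in electronic energy, above the separated molecules. The third gives a barrier of 19.3 kcal/mol at ωB97X-D/6-311+G(d,p)//B3LYP-D3(BJ)/def2-SVP in the gas phase, in electronic energy, above the separated molecules.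

What of the reaction as a whole, from `O=[N+]([O-])c1nccnn1` and `C#CC[Si](C)(C)C` to `C[Si](C)(C)Cc1cccnc1[N+](=O)[O-]` and `N#N`? On the geometry's own level the calculation has a -106.7 kcal/mol reaction energy at B3LYP-D3(BJ)/def2-SVP in the gas phase, in electronic energy, between the separate, relaxed molecules of the two sides. The first single point comes to a -100.7 kcal/mol reaction energy at B3LYP/6-31G(d)//B3LYP-D3(BJ)/def2-SVP in the gas phase, in electronic energy, between the separate, relaxed molecules of the two sides. The second comes to a -107.8 kcal/mol reaction energy at PBE0-D3(BJ)/def2-SVP//B3LYP-D3(BJ)/def2-SVP in the gas phase, in electronic energy, between the separate, relaxed molecules of the two sides. The third comes to a -107.1 kcal/mol reaction energy at ωB97X-D/6-311+G(d,p)//B3LYP-D3(BJ)/def2-SVP in the gas phase, in electronic energy, between the separate, relaxed molecules of the two sides.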